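`C[C:4](C)=[N+:3]=[N-:5].COC(OC)[C:8]#[CH:6]`

Five atoms make up the ring in which the bonds change: C4, N3 and N5 from the diazo compound, C6 and C8 from the alkyne. The reaction as drawn is `C[C:4](C)=[N+:3]=[N-:5].COC(OC)[C:8]#[CH:6]>>COC(OC)[C:8]1=[CH:6][N:5]=[N:3][C:4]1(C)C`. The step drawn here, read from left to right, is a 1,3-dipolar cycloaddition of a diazo compound to an alkyne.

In `C[C:4](C)=[N+:3]=[N-:5]`, C4 carries two methyl groups and is joined by a double bond to N3, the atom with the positive formal charge. N3 is joined in turn to N5, the atom with the negative formal charge. In `COC(OC)[C:8]#[CH:6]`, a triple bond links C6, which bears a hydrogen, to C8, which bears a carbon with two methoxy groups.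

In `COC(OC)[C:8]1=[CH:6][N:5]=[N:3][C:4]1(C)C`, these five atoms stand in a ring of three carbons and two nitrogens, with N3 and N5 next to each other. Two bonds form, C4-C8 and N5-C6. Each of them links an atom of the diazo compound to an atom of the alkyne: C4-C8 joins two carbons, N5-C6 a nitrogen and a carbon. C4-N3 drops to a single bond, and C8-C6 is drawn as a double bond in the ring. The two methyl groups and the two methoxy groups stay as drawn on both sides of the arrow.

The drawings leave open the place of the transition state on the path and the height of the barrier. In what follows, unless the sentence names something else, read every energy as electronic energy at B3LYP-D3(BJ)/def2-SVP in the gas phase and every barrier as measured from the complex of the two partners. Throughout, the bond orders are of Wiberg's kind, in the IAO basis and the charges are IAO charges.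

Where on the path does the transition state lie? The transition state is reached at 33% of the stretch of the path in which the bonds change. The atoms to watch are C4 with C8, and N5 with C6. 33% of the way along the stretch of the path in which the bonds change, the electronic energy at B3LYP-D3(BJ)/def2-SVP in the gas phase lies 13.7 kcal/mol above the complex of the two partners; C4-C8 measures 2.34 Å (bond order 0.26), N5-C6 measures 2.28 Å (0.26).

How high is the barrier that the two partners have to cross? The calculation gives a barrier of 13.7 kcal/mol at B3LYP-D3(BJ)/def2-SVP in the gas phase, in electronic energy, above the complex of the two partners. Beside it stands a barrier of 15.5 kcal/mol at ωB97M-V/def2-TZVP//B3LYP-D3(BJ)/def2-SVP in the gas phase, in electronic energy, above the complex of the two partners.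

How far have the bond changes come at the transition state? Judged by how far the bond changes have come at the transition state, 25% on average (under 40% early, over 60% late), the transition state is early; the per cent of the stretch says where it lies on the way, which is another measure. The path runs in one stage.

What do C4-C8 and N5-C6 look like further along the path, and what is the energy there? 77% of the way along the stretch of the path in which the bonds change, the electronic energy at B3LYP-D3(BJ)/def2-SVP in the gas phase lies 17.1 kcal/mol below the complex of the two partners; C4-C8 measures 1.81 Å (bond order 0.83), N5-C6 measures 1.81 Å (0.81). At 77% of that stretch the path is not yet at its end: the energy there lies 36.5 kcal/mol above the minimum at the product end of the path. The step as a whole carries a -53.6 kcal/mol reaction energy at B3LYP-D3(BJ)/def2-SVP in the gas phase, in electronic energy, between the minima at the two ends of the path.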